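Let us start with what the board shows us. `C/[N:6]=[N+:2](\C)[N-:8]C(=O)CC#N` is a chain of three nitrogens: N6 carries a methyl group, N2 carries a methyl group and the formal plus charge, and N8 carries the cyanoacetyl group and the formal minus charge. Across from it we draw the alkyne `C[C:5]#[CH:9]`, with a methyl group on C5 and a hydrogen on C9. The other alkyne, `CS[C:5]#[CH:9]`, has a methylthio group on C5 and again a hydrogen on C9. The methyl member runs as `C/[N:6]=[N+:2](\C)[N-:8]C(=O)CC#N.C[C:5]#[CH:9]>>C[N:6]1[N:2](C)[N:8](C(=O)CC#N)[C:5](C)=[CH:9]1`. In both members N6-C9 forms and N8-C5 forms. What we get on the methylthio side is `CS[C:5]1=[CH:9][N:6](C)[N:2](C)[N:8]1C(=O)CC#N`, again a ring of five atoms. The group we change sits directly on C5, one end of a new bond.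

What should that group do? From these structures the forecaster reasoned that the acyl group on N8 pulls electron density out of the three-nitrogen unit. It reasoned that N6 is then the most electrophilic atom and that the decisive contact is N6 reaching toward C9. The forecaster expected the sulfur lone pair to push electron density onto exactly that carbon. Positive charge building on C5 should spread onto sulfur, and a methyl group could do this only to a lesser extent. It expected the methylthio alkyne to have the lower barrier, and it guessed a gap of a definite size.

What follows is electronic energy at ωB97M-V/def2-TZVP on geometries from B3LYP-D3(BJ)/def2-SVP in the gas phase wherever nothing else is named, with each barrier counted from the separated molecules. On the two barriers, the blind forecast that the methylthio member would have the lower barrier holds: the barrier in electronic energy above the separated molecules at ωB97M-V/def2-TZVP//B3LYP-D3(BJ)/def2-SVP in the gas phase for the methyl member, 12.1 kcal/mol, is higher than that for the methylthio member, 10.3 kcal/mol. In the calculation, the barrier in electronic energy above the separated molecules at ωB97M-V/def2-TZVP//B3LYP-D3(BJ)/def2-SVP in the gas phase of the methylthio member lies 1.8 kcal/mol below that of the methyl member. The blind forecast of 2.5 kcal/mol for the gap by which the methylthio member would lie below the other, both barriers taken in electronic energy above the separated molecules at ωB97M-V/def2-TZVP//B3LYP-D3(BJ)/def2-SVP in the gas phase, came out 0.7 kcal/mol too large, which counts as a hit.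

Now we look at the transition state of each member, with the reacting atoms in a ring of five. The atom that carries our group is C5, and the bond to ask about there is N8-C5. N8-C5 at the transition state of the methyl member, 2.26 Å, is shorter than that bond at the transition state of the methylthio member, 2.34 Å. The other new bond is N6-C9, at the hydrogen end of the alkyne, and we set it beside N8-C5 in each member. N8-C5 at the transition state of the methyl member, 2.26 Å, is longer than N6-C9, 2.05 Å. N8-C5 at the transition state of the methylthio member, 2.34 Å, is longer than N6-C9, 2.02 Å.

We need one convention on the board for what comes next: the bond orders are of Wiberg's kind, in the IAO basis, at B3LYP-D3(BJ)/def2-SVP. The two members are about the same in the N6-C9 distance and the mean share of their change in bond order that the two forming bonds have made, all at the transition state. How evenly do the two new bonds come in? The synchronicity at the transition state of the methylthio member, 0.76, is smaller than that at the transition state of the methyl member, 0.86. For the position along the path, the transition state is early in both members.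

Where does each member end up? The reaction energy in electronic energy between the separate, relaxed molecules of the two sides at ωB97M-V/def2-TZVP//B3LYP-D3(BJ)/def2-SVP in the gas phase for the methylthio member, -62.0 kcal/mol, is lower than that for the methyl member, -60.6 kcal/mol. We can also look at the barriers on the method of the geometries alone. The barrier in electronic energy above the separated molecules at B3LYP-D3(BJ)/def2-SVP in the gas phase for the methyl member, 5.8 kcal/mol, is higher than that for the methylthio member, 3.7 kcal/mol.

How does the N8-C5 distance at the transition state go with the barrier in this pair?

In this pair the lower barrier in electronic energy above the separated molecules at ωB97M-V/def2-TZVP//B3LYP-D3(BJ)/def2-SVP in the gas phase goes with the longer N8-C5 distance at the transition state.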